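The bonds to be made and broken in `COC(=O)C[S@@:8](=[O:7])[S:3][CH2:6]c1ccccc1>>COC(=O)C[S:8][OH:7].c1ccc([CH:6]=[S:3])cc1` can be read off the drawing: H6-O7 forms, while H6-C6 and S3-S8 break. In the drawn structures, C6-S3 also rises to a double bond and S8-O7 drops to a single bond. Read along the chain, C6 carries the phenyl ring and H6, S3 bridges C6 and S8, and S8 holds O7 and the methylene carbon of the ester side chain. H6 has to pass from C6 to O7, and S3 has to part from S8 in the same step.

As drawn, from left to right, this step is a syn elimination of a thiosulfinate over five centres, giving a thiocarbonyl compound and a sulfenic acid.

At the saddle point the reacting atoms H6, C6, S3, S8 and O7 form a ring of five atoms. That saddle point and the minima on both sides were optimised at B3LYP-D3(BJ)/def2-SVP, and each further level in this discussion is a single point on those structures.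

What stays open can be put as questions. How high does the saddle point stand above the reactant? What does the reaction energy come to? And how far do these numbers differ from one level to another, with the structures held as they are? Whatever the answers, they concern these levels and this one saddle point.

The setting, unless another is named: electronic energy, B3LYP-D3(BJ)/def2-SVP, the gas phase, with a barrier measured from the reactant at its lowest located minimum. For the height of the saddle point, the calculation has a barrier that comes to 15.7 kcal/mol above the reactant at its lowest located minimum, in electronic energy at B3LYP-D3(BJ)/def2-SVP in the gas phase. The step as a whole comes with a 10.3 kcal/mol reaction energy between the separate, relaxed molecules of the two sides, in electronic energy at B3LYP-D3(BJ)/def2-SVP in the gas phase.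

The single points begin with M06-2X/6-311+G(d,p). On the structures already in hand, the saddle point now stands at a barrier that comes to 21.1 kcal/mol above the reactant at its lowest located minimum, in electronic energy at M06-2X/6-311+G(d,p)//B3LYP-D3(BJ)/def2-SVP in the gas phase. Beside that barrier stands a 5.5 kcal/mol reaction energy between the separate, relaxed molecules of the two sides, in electronic energy at M06-2X/6-311+G(d,p)//B3LYP-D3(BJ)/def2-SVP in the gas phase. How far apart are the barriers of the optimisation level and this single point? In electronic energy in the gas phase, the change from B3LYP-D3(BJ)/def2-SVP to M06-2X/6-311+G(d,p)//B3LYP-D3(BJ)/def2-SVP raises the barrier, counted from the reactant at its lowest located minimum, by 5.4 kcal/mol.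

The remaining single point uses ωB97X-D/def2-SVP. Here the saddle point comes out with a barrier that comes to 19.6 kcal/mol above the reactant at its lowest located minimum, in electronic energy at ωB97X-D/def2-SVP//B3LYP-D3(BJ)/def2-SVP in the gas phase. For the reaction as a whole, the calculation returns a 7.4 kcal/mol reaction energy between the separate, relaxed molecules of the two sides, in electronic energy at ωB97X-D/def2-SVP//B3LYP-D3(BJ)/def2-SVP in the gas phase. And how far does this barrier stand from that of the optimisation level? In electronic energy in the gas phase, the change from B3LYP-D3(BJ)/def2-SVP to ωB97X-D/def2-SVP//B3LYP-D3(BJ)/def2-SVP raises the barrier, counted from the reactant at its lowest located minimum, by 3.9 kcal/mol. Outside that comparison, ωB97M-V/def2-TZVP, which benchmarks usually find more accurate, gives this step a barrier of 27.9 kcal/mol and a reaction energy of +16.5 kcal/mol on the same geometries.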